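Look first at what sits on the reacting atoms. In the diene `CC[C:5]1=[CH:8][CH:7]=[CH:6]C1`, a ring of five atoms, C5 carries an ethyl group, while C6, C7 and C8 each carry a hydrogen. In the other partner, `N#C/[CH:4]=[CH:1]/Cl`, C4 bears the cyano group and C1 bears the chlorine. Which bonds must change? C5-C4 forms and C6-C1 forms. C5-C8, C7-C6 and C4-C1 each drop to a single bond, and C8-C7 rises to a double bond. The product is the bicycle `CC[C@]12C=C[C@H](C1)[C@@H](Cl)[C@@H]2C#N`, and the path treated here is the exo one, with the reacting atoms in a ring of six at the saddle point.

How high would you put the barrier from the structures alone? The forecaster reasoned that the cyano group pulls electrons out of the alkene and should speed the reaction with an alkyl-bearing diene. It thought that the chlorine would help polarise the alkene, and that the ring should already keep the diene in its reactive shape. It expected some extra cost where C5 becomes quaternary. For the reaction energy, the forecaster argued that two pi bonds would be traded for two sigma bonds, which should release a good deal of energy.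

Now the convention: barriers are counted from the separated molecules; unless something else is named they are given in electronic energy, in the gas phase, at ωB97M-V/def2-TZVP//B3LYP-D3(BJ)/def2-SVP. For this saddle point the calculation gives a barrier of 13.6 kcal/mol in electronic energy above the separated molecules at ωB97M-V/def2-TZVP//B3LYP-D3(BJ)/def2-SVP in the gas phase. On the climb, the blind forecast of 15.0 kcal/mol for the barrier in electronic energy above the separated molecules at ωB97M-V/def2-TZVP//B3LYP-D3(BJ)/def2-SVP in the gas phase came out 1.4 kcal/mol too high, which counts as a hit. The blind forecast of -31.0 kcal/mol for the reaction energy in electronic energy between the separate, relaxed molecules of the two sides at ωB97M-V/def2-TZVP//B3LYP-D3(BJ)/def2-SVP in the gas phase came out 2.5 kcal/mol too high.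

What happens when you change the kind of energy? With zero-point energy included you get a barrier of 15.4 kcal/mol in electronic energy with zero-point energy above the separated molecules at ωB97M-V/def2-TZVP//B3LYP-D3(BJ)/def2-SVP in the gas phase. The enthalpy of activation is the difference in enthalpy between the saddle point and the starting molecules, thermal terms included. Here it amounts to a barrier of 14.6 kcal/mol in enthalpy above the separated molecules at ωB97M-V/def2-TZVP//B3LYP-D3(BJ)/def2-SVP in the gas phase. The next kind is free energy, where the computed value is a barrier of 28.6 kcal/mol in free energy (harmonic, 1 atm) above the separated molecules at ωB97M-V/def2-TZVP//B3LYP-D3(BJ)/def2-SVP in the gas phase. Treat the low modes differently and you find a barrier of 29.1 kcal/mol in free energy (low modes after Grimme, 1 atm) above the separated molecules at ωB97M-V/def2-TZVP//B3LYP-D3(BJ)/def2-SVP in the gas phase. Change the standard state as well and you arrive at a barrier of 27.2 kcal/mol in free energy (low modes after Grimme, 1 M) above the separated molecules at ωB97M-V/def2-TZVP//B3LYP-D3(BJ)/def2-SVP in the gas phase.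

And the level of theory, on the same geometries? Side by side, with the saddle point and the minima on both sides kept as optimised at B3LYP-D3(BJ)/def2-SVP, the barrier in electronic energy above the separated molecules in the gas phase comes to 7.6 kcal/mol at B3LYP-D3(BJ)/def2-SVP, 6.3 kcal/mol at B3LYP-D3(BJ)/6-31G(d), 5.4 kcal/mol at PBE0-D3(BJ)/def2-SVP, 11.9 kcal/mol at ωB97X-D/def2-SVP and 13.6 kcal/mol at ωB97M-V/def2-TZVP. Against the geometry's own level, in electronic energy in the gas phase, the change from B3LYP-D3(BJ)/def2-SVP to B3LYP-D3(BJ)/6-31G(d)//B3LYP-D3(BJ)/def2-SVP lowers the barrier, counted from the separated molecules, by 1.3 kcal/mol. Likewise, in electronic energy in the gas phase, the change from B3LYP-D3(BJ)/def2-SVP to PBE0-D3(BJ)/def2-SVP//B3LYP-D3(BJ)/def2-SVP lowers the barrier, counted from the separated molecules, by 2.3 kcal/mol. Finally, in electronic energy in the gas phase, the change from B3LYP-D3(BJ)/def2-SVP to ωB97X-D/def2-SVP//B3LYP-D3(BJ)/def2-SVP raises the barrier, counted from the separated molecules, by 4.3 kcal/mol.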